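In the reaction `N#C[C@H:3](CCO)[NH2:6]>>N#C[C-:3](CCO)[NH3+:6]`, the carbon C3 carries a cyano group, a two-carbon chain that ends in a hydroxyl group, the amino nitrogen N6 and the hydrogen H3. In this step a hydrogen-nitrogen bond forms and a carbon-hydrogen bond breaks; the steps of its class, steps that start from one molecule, taken from two public data sets and computed anew, all share this pattern of bonds between the same elements. The sorting looks at the changing bonds and at which of them share an atom, at nothing beyond in the molecule; the members hold up to 9 non-hydrogen atoms.

What is the reactant? It is one open-chain molecule with no ring and no formal charge. C3 is a stereocentre as drawn, with four different groups around it. N6 is bonded directly to C3 and bears two hydrogens, and the hydroxyl oxygen stands at the end of the chain, two methylene groups away from C3.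

Which bonds change, and between which atoms? H3 starts on C3 and ends on N6, the neighbour of C3. C3-H3 breaks and N6-H3 forms in the same step, so one hydrogen passes between two atoms already bonded to each other.

What is new in the product? C3 now bears a formal negative charge and holds the cyano group, the chain and N6, with no hydrogen on it and no stereo mark in the drawing. N6 now bears a formal positive charge and three hydrogens.

On geometries from B3LYP-D3(BJ)/def2-SVP throughout: electronic energies in the gas phase, with barriers from the minimum at the reactant end of the path.

The barrier of this step: 76.3 kcal/mol at M06-2X/def2-TZVP; 76.1 kcal/mol at ωB97M-V/def2-TZVP; the move, -0.2 kcal/mol. Of its class 223 steps are computed alike: for them that move has a median of -1.2 kcal/mol, and eight of ten lie between -2.5 kcal/mol and 0.0 kcal/mol: this step lies inside that span. The class's median move, -1.2 kcal/mol, is smaller than the allowance, so it is the allowance that counts; the barrier at ωB97M-V/def2-TZVP of a next step computed alike is estimated by its barrier at M06-2X/def2-TZVP with the class's median added, give or take 1.3 kcal/mol: in the class itself that held for eight of ten or more of the steps. This step's own barriers, 76.3 kcal/mol at M06-2X/def2-TZVP and 76.1 kcal/mol at ωB97M-V/def2-TZVP, differ by 0.2 kcal/mol; once the median is added the distance is 1.0 kcal/mol (the sum: 75.1 kcal/mol): within the allowance; for this one step adding the median widens the miss. This step is one of the 223 steps counted.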